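Start from the drawing `C1C[C:1](=[CH2:2])[C:6]1=[CH2:8].c1coc([CH:7]=[O:5])n1>>c1coc([C@@H:7]2[CH2:8][C:6]3=[C:1](CC3)[CH2:2][O:5]2)n1` and look at what sits on the reacting atoms. The diene `C1C[C:1](=[CH2:2])[C:6]1=[CH2:8]` is a four-membered ring of carbon atoms in which the neighbours C1 and C6 each carry an exocyclic methylene group: C2 sits on C1 and C8 sits on C6. C2 and C8 bear two hydrogens each and no other group. The ring carbons C1 and C6 are bonded directly, so C2, C1, C6 and C8 form a chain of two double bonds joined by one single bond. The aldehyde `c1coc([CH:7]=[O:5])n1` has C7 double-bonded to O5. C7 also carries one hydrogen and a five-membered ring with one oxygen and one nitrogen, attached through the ring carbon that stands between those two heteroatoms.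

Which bonds must change? Two bonds form: C8-C7 joins one methylene end of the diene to the aldehyde carbon, and C2-O5 joins the other methylene end to the aldehyde oxygen. A six-membered ring closes through C7, C8, C6, C1, C2 and O5, and it shares C6-C1 with the four-membered ring, giving `c1coc([C@@H:7]2[CH2:8][C:6]3=[C:1](CC3)[CH2:2][O:5]2)n1`. In that drawing C6-C1 rises to a double bond. C1-C2, C8-C6 and C7-O5 each drop to a single bond.

Both paths make these same bonds and end in this same product. Their names set them apart: one is exo, the other endo. What does each transition state look like, and what barrier does each path come to?

Take the exo path to its saddle point. The reacting atoms there form a ring of six atoms, and the optimised structure has lengths of 2.11 Å for C8-C7 and 1.92 Å for C2-O5 at the exo transition state. The endo path also comes to a ring of six atoms, with lengths of 2.02 Å for C8-C7 and 1.98 Å for C2-O5 at the endo transition state.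

Bond orders are Wiberg bond orders in the IAO basis, at B3LYP-D3(BJ)/def2-SVP. How far has each forming bond come at these two saddle points? In the calculation, the two paths are about the same in the share of its change in bond order that C8-C7 has made and the share of its change in bond order that C2-O5 has made, all at the transition state. And where does each transition state stand between the two ends of its path? The transition state is central in both paths.

Next come the energies. Unless the sentence names something else, read every energy as electronic energy at ωB97M-V/def2-TZVP on geometries from B3LYP-D3(BJ)/def2-SVP in the gas phase and every barrier as measured from the separated molecules. What separates the two ends of the reaction? Both paths link one pair of reactants to one product, and the reaction energy in electronic energy between the separate, relaxed molecules of the two sides at ωB97M-V/def2-TZVP//B3LYP-D3(BJ)/def2-SVP in the gas phase on the exo path, -24.7 kcal/mol, and that on the endo path, -24.7 kcal/mol, are about the same.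

How high does each saddle point stand? From the exo path to the endo path the barrier in electronic energy above the separated molecules at ωB97M-V/def2-TZVP//B3LYP-D3(BJ)/def2-SVP in the gas phase goes down by 2.5 kcal/mol, from 23.4 kcal/mol to 20.9 kcal/mol. With these two barriers in view, the endo path is favoured over the exo path, of the paths computed. The method behind the geometries comes to a pair of barriers of its own, and there the barrier in electronic energy above the separated molecules at B3LYP-D3(BJ)/def2-SVP in the gas phase on the endo path, 16.3 kcal/mol, is lower than that on the exo path, 18.5 kcal/mol.

What differs between the two transition states? At the oxygen end of the new ring, C2-O5 at the endo transition state, 1.98 Å, is longer than that bond at the exo transition state, 1.92 Å. At the carbon end, C8-C7 at the endo transition state, 2.02 Å, is shorter than that bond at the exo transition state, 2.11 Å.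

And does the barrier go with the C8-C7 distance at the transition state?

In this pair the lower barrier in electronic energy above the separated molecules at ωB97M-V/def2-TZVP//B3LYP-D3(BJ)/def2-SVP in the gas phase goes with the shorter C8-C7 distance at the transition state.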